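Look at the two drawings before anything else. The dipole is the same in both members, `[CH2-:5]/[N+:4](C)=[CH:3]\C#N`: a methylene end at C5, a methyl group on N4 and a cyano group on C3. The alkene is where the members part. In `[CH2:2]=[CH:7]C(N)=O` a carbamoyl group stands on C7, and in `[CH2:2]=[CH:7]C` a methyl group stands there, while C2 is the bare methylene end in both. What has to happen? C3-C2 forms and C5-C7 forms, so the ring of `C[N:4]1[CH2:5][C@@H:7](C(N)=O)[CH2:2][C@@H:3]1C#N` closes. And where does the change sit? On C7 itself, an atom that gains a bond.

What would you forecast from that alone? From the structures one would expect the filled orbital of the dipole to govern the step, with the empty orbital of the alkene as its partner. The forecaster reasoned that the carbamoyl group would give the alkene a low-lying empty orbital. The forecaster reasoned that the methyl group would raise that orbital. The forecaster concluded that the carbamoyl member would have the lower barrier by a clear margin.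

What follows is electronic energy at ωB97M-V/def2-TZVP on geometries from B3LYP-D3(BJ)/def2-SVP in the gas phase wherever nothing else is named, with each barrier counted from the separated molecules. Each member's transition state is the endo one; the exo paths are not compared here. The blind forecast that the carbamoyl member would have the lower barrier holds: the barrier in electronic energy above the separated molecules at ωB97M-V/def2-TZVP//B3LYP-D3(BJ)/def2-SVP in the gas phase for the carbamoyl member, -5.3 kcal/mol, is lower than that for the methyl member, 4.7 kcal/mol. On the size of the gap, the blind forecast of 6.0 kcal/mol for the gap by which the carbamoyl member would lie below the other, both barriers taken in electronic energy above the separated molecules at ωB97M-V/def2-TZVP//B3LYP-D3(BJ)/def2-SVP in the gas phase, came out 4.0 kcal/mol too small. What does the one change at C7 do to the barrier? The barrier in electronic energy above the separated molecules at ωB97M-V/def2-TZVP//B3LYP-D3(BJ)/def2-SVP in the gas phase of the carbamoyl member lies 10.0 kcal/mol below that of the methyl member.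

Now open each transition state. You placed the change on C7. The bond to look at next is C5-C7. C5-C7 at the transition state of the methyl member, 2.28 Å, is shorter than that bond at the transition state of the carbamoyl member, 2.44 Å. And the other end of the alkene, C3-C2? C3-C2 at the transition state of the carbamoyl member, 2.32 Å, is shorter than that bond at the transition state of the methyl member, 2.50 Å. Within each member, C5-C7 at the transition state of the methyl member, 2.28 Å, is shorter than C3-C2, 2.50 Å, and C5-C7 at the transition state of the carbamoyl member, 2.44 Å, is longer than C3-C2, 2.32 Å.

How far have the bonds come overall? The bond orders are of Wiberg's kind, in the IAO basis, at B3LYP-D3(BJ)/def2-SVP. The two members are about the same in the mean share of their change in bond order that the two forming bonds have made and the synchronicity, all at the transition state, and the transition state is early in both members.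

Where does the step end for you? The reaction energy in electronic energy between the separate, relaxed molecules of the two sides at ωB97M-V/def2-TZVP//B3LYP-D3(BJ)/def2-SVP in the gas phase for the methyl member, -62.8 kcal/mol, and that for the carbamoyl member, -63.2 kcal/mol, are about the same. Now set the geometry method's own barriers beside those: the barrier in electronic energy above the separated molecules at B3LYP-D3(BJ)/def2-SVP in the gas phase for the methyl member, 1.6 kcal/mol, is higher than that for the carbamoyl member, -8.6 kcal/mol.

Which C5-C7 distance goes with the lower barrier in this pair?

In this pair the lower barrier in electronic energy above the separated molecules at ωB97M-V/def2-TZVP//B3LYP-D3(BJ)/def2-SVP in the gas phase goes with the longer C5-C7 distance at the transition state.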